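Which groups sit on or next to the reacting atoms of this step? The drawn reaction holds the answer: `CS[C:7]1=[C:6](C)[C@@:10]2(C(F)(F)F)[C:8](=O)[O:11][C@@H:2]1[CH:3]=[CH:5]2>>O=[C:8]=[O:11].CS[c:7]1[cH:2][cH:3][cH:5][c:10](C(F)(F)F)[c:6]1C`.

C10 carries a trifluoromethyl group and no hydrogen, and its neighbours are C8, C6 and C5. C8 is a carbonyl carbon, bonded to O11 and to a carbonyl oxygen. C6, next to C10, carries a methyl group. C2 carries a hydrogen, and its neighbours are O11, C7 and C3. C7, next to C2, carries a methylthio group. C3 and C5 carry a hydrogen each.

What skeleton holds these atoms? The reactant `CS[C:7]1=[C:6](C)[C@:10]2(C(F)(F)F)[CH:5]=[CH:3][C@H:2]1[O:11][C:8]2=O` is a bicycle. C10 and C2 are its bridgeheads, and three bridges of two atoms each join them: C6 and C7, C5 and C3, C8 and O11. The two carbon bridges hold the double bonds C6-C7 and C3-C5, and the third bridge is an ester link. On the right of the arrow stand `O=C=O` and a substituted benzene ring, `CSc1cccc(C(F)(F)F)c1C`.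

The step drawn here, read from left to right, is a retro-Diels-Alder loss of carbon dioxide from the bicyclic adduct of a 2-pyrone and an alkyne.

Which bonds break? Two bonds break, C10-C8 and C2-O11. Each runs from a bridgehead into the ester bridge. C10-C8 starts at the carbon with the trifluoromethyl group, and C2-O11 starts at the carbon with the hydrogen.

What becomes of the ester bridge? C8 and O11 leave as carbon dioxide. O11-C8 rises to a double bond, and C8 keeps its carbonyl oxygen, which gives a carbon with two double bonds to oxygen.

What becomes of the carbons left behind? C2, C3, C5, C10, C6 and C7 already form a ring of six carbons in the adduct. There it holds the double bonds C3-C5 and C6-C7 and the single bonds C10-C5, C10-C6, C3-C2 and C2-C7. In the product all six ring bonds are drawn alike, as those of a benzene ring.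

Where do the groups end up? Each stays on the carbon that carried it in the reactant. The methyl group on C6 now stands between the methylthio group on C7 and the trifluoromethyl group on C10, and C2, C3 and C5 each carry a hydrogen.

Counted from the minimum at the reactant end of the path, the energies are electronic, at B3LYP-D3(BJ)/def2-SVP in the gas phase; how far a bond has come is measured by the share made of its change in Wiberg bond order from end to end of the path. 15.4 kcal/mol up to the saddle point, -52.7 kcal/mol from end to end of the path. At the saddle point C10-C8 measures 1.80 Å (bond order 0.60) and C2-O11 measures 1.92 Å (bond order 0.44).

41%: so far, on the mean, the two breaking bonds have come at the saddle point; over 372 steps of the class, computed alike, the median is 39%, and the middle eight tenths run from 36% to 41%: this step lies at the upper edge of that span, within a point of its end. These steps split at their median reaction energy, -53.4 kcal/mol: the more downhill half has its saddle points at a median of 39%, the other half at 39%: within a point of each other: in this class the two halves do not part; this step is of the less downhill half. Three classes computed alike, in the order of their median reaction energies, each with that median and with the median of how far the bonds have come at its saddle points: this step's own class, 372 steps: -53.4 kcal/mol, 39%; 37 steps of the kind a [2+2] cycloaddition of two ketenes to a cyclobutane-1,3-dione: -27.5 kcal/mol, 39%; 35 steps of the kind a [2+2] cycloreversion of a cyclobutanone to a ketene and an alkene: +22.7 kcal/mol, 52%. In 0 of every 100 steps of this step's class the bond that stands in C10-C8's place is further along at the saddle point than the one in C2-O11's, in 83 the other way round; in 17 the two are level or no call can be made; in this step C2-O11 is the further along. On a next step of this step's class allow for 3 points to either side of the class's median: eight of ten or more of its steps lie within that.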